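What sits on the reacting atoms of this beta-lactone, which bonds change when it comes apart, and what do I allow for on the barrier of a step like it?

Start with the groups as the structures draw them: `O=[C:6]1[CH2:7][C@:4](c2ccccc2F)(C(F)(F)F)[O:9]1>>O=[C:6]=[O:9].Fc1ccccc1[C:4](C(F)(F)F)=[CH2:7]`.

As drawn, from left to right, this step is a loss of carbon dioxide from a beta-lactone ([2+2] cycloreversion to an alkene).

Take the left side atom by atom. C4 carries two groups outside the ring: a trifluoromethyl group, and a phenyl ring with a fluorine on the carbon next to the point of attachment. C4 bears no hydrogen, and it is a stereocentre. Next to it stands C7, a methylene carbon with two hydrogens. C6 is the carbonyl carbon, holding an oxygen outside the ring by a double bond. O9 is the ring oxygen, and it links C6 to C4. Read round, the ring runs C6, C7, C4, O9 and back to C6, and it has four atoms. Each of the four bonds of that ring appears in the change; the trifluoromethyl group and the fluorophenyl ring hold none of the changing bonds.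

Now the changes themselves. Two bonds break: C7-C6 and C4-O9. These are opposite edges of the ring, with no atom in common. The other two edges stay and gain order: C7-C4 rises to a double bond, and O9-C6 rises to a double bond. The ring is gone, and two molecules stand in its place. One is carbon dioxide, where C6 now holds two oxygens by double bonds. The other is an alkene, where C4 bears the trifluoromethyl and fluorophenyl groups and C7 is a methylene end.

The geometries come from B3LYP-D3(BJ)/def2-SVP; the barriers, electronic energies in the gas phase, count from the reactant at its lowest located minimum.

-0.2 kcal/mol: by so much this step's barrier moves from M06-2X/def2-TZVP, 47.5 kcal/mol, to ωB97M-V/def2-TZVP, 47.3 kcal/mol.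

That move has a median of -0.6 kcal/mol in its class (166 steps computed alike) and runs from -1.2 kcal/mol to 0.0 kcal/mol in eight of ten: this step lies inside that span.

For a next step of this class computed alike: add the class's median to the barrier at M06-2X/def2-TZVP and allow for 0.6 kcal/mol: so near the sum came to the barrier at ωB97M-V/def2-TZVP in eight of ten or more of these steps.

Held against this step: the sum, 46.9 kcal/mol, lies 0.4 kcal/mol from the barrier at ωB97M-V/def2-TZVP, 47.3 kcal/mol: inside the allowance.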